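Student: If I quote a barrier for the ring closure of `C/[CH:4]=[CH:6]\[C:9](O)=[N:3]\C`, how does the number depend on the level I name with it?

Tutor: Start with the bonds. C4-N3 forms, and it is the only new bond of the step. Around it the drawn structures change as follows: C6-C4 drops to a single bond, C9-C6 rises to a double bond, and C9-N3 drops to a single bond. Written out with labels, the step is `C/[N:3]=[C:9](O)/[CH:6]=[CH:4]\C>>C[N:3]1[C:9](O)=[CH:6][CH:4]1C`. N3 carries a methyl group, C9 carries the hydroxyl group, and C4 carries the other methyl group. The chain runs N3, C9, C6, C4, so joining its two ends closes a ring, and the product `C[CH:4]1[CH:6]=[C:9](O)[N:3]1C` has a ring of four atoms as drawn. At the saddle point the reacting atoms N3, C9, C6 and C4 form a ring of four atoms.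

The saddle point and the minima on both sides of it were optimised at B3LYP-D3(BJ)/def2-SVP. The two other levels are single points on those structures. That leaves three questions. How high is the climb from the reactant to the saddle point at each level? What does the ring closure cost or return between the two minima? By how much does the barrier differ when the level is exchanged?

Before any energy, the convention: barriers are counted from the minimum at the reactant end of the path; unless something else is named they are given in electronic energy, in the gas phase, at B3LYP-D3(BJ)/def2-SVP.

As for the climb, keeping the structures of the saddle point and of the minima on both sides as B3LYP-D3(BJ)/def2-SVP gave them, the barrier in electronic energy above the minimum at the reactant end of the path in the gas phase is 49.2 kcal/mol at B3LYP-D3(BJ)/def2-SVP, 50.0 kcal/mol at B3LYP/def2-SVP and 50.6 kcal/mol at M06-2X/def2-TZVP.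

Now the two minima. At the geometry's own level the calculation finds a reaction energy in electronic energy between the minima at the two ends of the path at B3LYP-D3(BJ)/def2-SVP in the gas phase that comes to 21.8 kcal/mol. With the dispersion term left out, the same pair of minima has a reaction energy in electronic energy between the minima at the two ends of the path at B3LYP/def2-SVP//B3LYP-D3(BJ)/def2-SVP in the gas phase that comes to 22.4 kcal/mol. The third level yields a reaction energy in electronic energy between the minima at the two ends of the path at M06-2X/def2-TZVP//B3LYP-D3(BJ)/def2-SVP in the gas phase that comes to 19.8 kcal/mol.

Last come the shifts of the barrier against the geometry's own level, in the same order of levels. For the one, going from B3LYP-D3(BJ)/def2-SVP to B3LYP/def2-SVP//B3LYP-D3(BJ)/def2-SVP, in electronic energy in the gas phase, moves the barrier, counted from the minimum at the reactant end of the path, by 0.9 kcal/mol, which counts as about the same. For the other, going from B3LYP-D3(BJ)/def2-SVP to M06-2X/def2-TZVP//B3LYP-D3(BJ)/def2-SVP, in electronic energy in the gas phase, raises the barrier, counted from the minimum at the reactant end of the path, by 1.5 kcal/mol.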